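The job in `COC(=O)[C:2]1=[CH:5][CH:7]=[CH:8]C1.C[CH:9]=[O:1]>>COC(=O)[C@:2]12C[C@H:8]([CH:7]=[CH:5]1)[O:1][C@@H:9]2C` is to make two new bonds, C2-C9 and C8-O1. The step drawn here, read from left to right, is a hetero-Diels-Alder reaction of a diene with a heterodienophile. The left side holds two molecules. One is a five-membered carbon ring with a methylene between C2 and C8, double bonds at C2-C5 and C7-C8, and a methyl ester on C2. The other is acetaldehyde, where C9 is double-bonded to O1 and carries a methyl group and a hydrogen. The right side holds one molecule, a bridged bicycle. C2-C9 joins the ester-bearing ring carbon to the old aldehyde carbon, and C8-O1 joins the other end of the diene to the old carbonyl oxygen. No bond breaks outright. C9-O1 drops to a single bond, which leaves O1 as an ether oxygen between C8 and C9. C2-C5 and C7-C8 each drop to a single bond, and C5-C7 rises to a double bond. The new six-membered ring runs C2, C5, C7, C8, O1, C9, and the methylene spans C2 and C8 as a one-carbon bridge. C2 now has four carbon neighbours: the ester carbon, the methylene, C5 and C9. The product is drawn with defined configuration at C2, C8 and C9. A reaction energy is the difference between the separate, relaxed molecules of the two sides; the geometries come from B3LYP-D3(BJ)/def2-SVP and stay the same at both levels; all energies are electronic energies in the gas phase. This step's reaction energy is -4.7 kcal/mol at B3LYP-D3(BJ)/def2-SVP and 1.8 kcal/mol at B3LYP-D3(BJ)/def2-TZVP: a shift of +6.5 kcal/mol; so the reaction energy changes sign with the level. Among the 648 steps counted for this class, the shift has its median at +6.6 kcal/mol; +4.2 kcal/mol to +7.8 kcal/mol holds eight of ten; this step, one of those counted, lies inside that span. On a further step of the class, the estimate of the reaction energy at B3LYP-D3(BJ)/def2-TZVP is the value at B3LYP-D3(BJ)/def2-SVP plus 6.6 kcal/mol; the margin is 2.4 kcal/mol, as far as that span reaches from the median; what the margin covers is the shift's spread among the counted steps, not the error of either level. This step by the rule: -4.7 kcal/mol plus 6.6 kcal/mol comes to 1.9 kcal/mol; at B3LYP-D3(BJ)/def2-TZVP the calculation gives 1.8 kcal/mol; 0.1 kcal/mol apart, inside the margin. This step's reaction energy is better taken from ωB97M-V/def2-TZVP, which on the same geometries gives -8.3 kcal/mol. In electronic energy the step is therefore downhill, not uphill.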